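`[CH:7]#[N+:2][S-:1].C[C:8](C)=[CH:6]CC#N>>C[C:8]1(C)[S:1][N:2]=[CH:7][C@H:6]1CC#N`

`FC(F)[C:7]#[N+:2][S-:1].C[C:8](C)=[CH:6]CC#N>>C[C:8]1(C)[S:1][N:2]=[C:7](C(F)F)[C@H:6]1CC#N`

The pair shown is made of two reactions of a single class: from left to right as drawn, a 1,3-dipolar cycloaddition of a nitrile sulfide to an alkene each time.

One group is changed between the two: on C7 the hydrogen member has a hydrogen atom, and the difluoromethyl member has a difluoromethyl group. Each left-hand side holds two molecules. One is the nitrile sulfide, a chain of C7, N2 and S1 with a triple bond between C7 and N2, a formal positive charge on N2 and a formal negative charge on S1. The other is the alkene, shared by both members, with a double bond between C6 and C8, two methyl groups on C8 and a cyanomethyl group on C6. Each right-hand side holds one molecule, a five-membered ring of S1, N2, C7, C6 and C8 with no formal charges. Two bonds form in both members: C7-C6 joins C7 to the carbon with the cyanomethyl group, and S1-C8 joins the sulfur to the carbon with the two methyl groups. C6-C8 drops to a single bond. C7-N2, triple on the left, is drawn double on the right. The changed group sits directly on C7, an atom whose bonds change, on both sides of the reaction. In the ring, C7 is the carbon that holds the C7-N2 double bond and the C7-C6 bond.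

Lower means more negative or less positive, and a lower member is named only where the two differ by more than 1.0 kcal/mol; one definition serves both members: right-hand side less left-hand side, taken between the separate, relaxed molecules of the two sides; reactants and products keep the structures optimised at B3LYP-D3(BJ)/def2-SVP, at whichever level their energy is computed; gas phase and electronic energy are common to the four reaction energies.

The hydrogen member's reaction energy at B3LYP-D3(BJ)/def2-SVP amounts to -45.3 kcal/mol, the difluoromethyl member's to -53.6 kcal/mol; the two differ by 8.3 kcal/mol, with the difluoromethyl member the lower.

At B3LYP-D3(BJ)/def2-TZVP the hydrogen member shows a reaction energy of -41.7 kcal/mol, the difluoromethyl member one of -48.1 kcal/mol; the difluoromethyl member's reaction energy is the lower of the two, by 6.4 kcal/mol.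

On paper, the difluoromethyl member's reaction forwards and the hydrogen member's backwards add up to an exchange, whose energy is the difluoromethyl member's reaction energy less the hydrogen member's.

Putting B3LYP-D3(BJ)/def2-TZVP in place of B3LYP-D3(BJ)/def2-SVP shifts the hydrogen member's reaction energy by +3.6 kcal/mol and the difluoromethyl member's by +5.5 kcal/mol; that takes the difference from -8.3 kcal/mol to -6.4 kcal/mol: a change of 1.9 kcal/mol.

For 1,131 pairs from 621 reactions of the class, 0.5 kcal/mol is the median size of a difference's change, 3.6 kcal/mol that of a reaction energy's shift; in eight pairs out of ten the change is 1.1 kcal/mol or less; of 879 pairs with a lower member at B3LYP-D3(BJ)/def2-SVP, that member is still the lower at B3LYP-D3(BJ)/def2-TZVP in 820, the other one in none, and the call is too close in 59; that count includes this pair.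

If a further pair from the class is to be judged, the difference at B3LYP-D3(BJ)/def2-SVP serves as the estimate at B3LYP-D3(BJ)/def2-TZVP, to within 1.1 kcal/mol eight times out of ten; in 820 of the 879 ranked pairs the lower member stays the same; one reaction energy alone shifts by 3.6 kcal/mol in the median, at least double the 0.5 kcal/mol of a difference; the accuracy of either level is not what these counts test.

Held against that rule, this pair's difference changes by 1.9 kcal/mol, outside the rule's 1.1 kcal/mol; the difluoromethyl member stays the lower member, at B3LYP-D3(BJ)/def2-SVP and at B3LYP-D3(BJ)/def2-TZVP.

How often such an estimate holds was counted on some computed cases of the class; for further cases it may hold less often.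

On the same geometries the more reliable ωB97M-V/def2-TZVP gives reaction energies of -51.8 kcal/mol for the hydrogen member and -60.6 kcal/mol for the difluoromethyl member.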